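I look at the drawing before anything else: `c1c(ccc(-c2n(C)ncc2-c2c3n(c(n2)C)[n:2]cnc3N2CC[C@H](N)C2)c1)C(F)(F)F.C([CH2:8][Br:7])=C>>c1(-c2nc(C)n3c2c(N2CC[C@H](N)C2)nc[n+:2]3[CH2:8]C=C)c(n(nc1)C)-c1ccc(C(F)(F)F)cc1.[Br-:7]`. N2 sits in the substrate as a ring nitrogen with two ring neighbours, a ring carbon that carries one hydrogen and the ring-fusion nitrogen. It carries no substituent. The substrate has a six-membered ring fused to a five-membered ring. On the other side, C8 in the allyl bromide carries Br7 and a vinyl group. I compare the two sides of the arrow. In the product, C8 is bonded to N2, and N2 carries a positive formal charge. Bromide stands alone, with a negative charge. N2-C8 forms. C8-Br7 breaks. I name the step now.

The step is an SN2 attack on an alkyl halide by a pyridine-type nitrogen.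

This step has one saddle point, and I want its barrier. Which kind of energy do I quote? From which zero do I count? I need one convention here: barriers start from the separated molecules, as gas-phase electronic energy, where nothing else is named. Both energies and geometries rest on a neural network potential named OrbMol v2. With that fixed, the step carries a barrier of 32.9 kcal/mol above the separated molecules, in electronic energy. The path started from one starting conformer.

I turn to the kind of energy next, and I go straight to free energy. The treatment of low modes after Grimme places each vibration's entropy between that of a harmonic oscillator and that of a free rotor, closer to the rotor the softer the vibration, while zero-point energy and enthalpy stay harmonic. In these terms this step carries a barrier of 47.1 kcal/mol above the separate molecules, in free energy (low modes after Grimme, at 298 K and 1 atm). On the scale of free energy, the barrier from the separate molecules stands 14.2 kcal/mol higher than in electronic energy.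

I turn to the zero now. Two partners stand left of the arrow, and they can be taken apart or as a pair. The electronic barrier is 10.0 kcal/mol higher from the complex of both partners than from the isolated molecules. The step carries a barrier of 42.9 kcal/mol above the complex of both partners, in electronic energy. In the other kind of energy, I write down a barrier of 43.0 kcal/mol above the partners' complex, in free energy. The potential was trained to match ωB97M-V with def2-TZVPD.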